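`[CH2:3]=[N+:8]=[N-:4].C[C:1](C)=[CH:2]C1CCCC1>>C[C:1]1(C)[N:4]=[N:8][CH2:3][C@H:2]1C1CCCC1`

`[CH2:3]=[N+:8]=[N-:4].CC(C)(C)O[CH:2]=[C:1](C)C>>CC(C)(C)O[C@H:2]1[CH2:3][N:8]=[N:4][C:1]1(C)C`

Each of the two reactions drawn here, read from left to right, is a 1,3-dipolar cycloaddition of a diazo compound to an alkene.

The single change between the two structures is the group on C2: in the cyclopentyl member a saturated ring of five carbons, joined to C2 through one of its ring carbons, and in the tert-butoxy member a tert-butoxy group, joined to C2 through its oxygen. The rest of the drawing is common to both members. The diazo partner is diazomethane, a chain of C3, N8 and N4 with a formal positive charge on the central N8 and a formal negative charge on the terminal N4. In the alkene partner, C1 carries two methyl groups and C2 carries one hydrogen beside the varied group. Two bonds form: C3-C2 and N4-C1. C3-N8 drops to a single bond, and C2-C1 drops to a single bond. No connection between atoms breaks. The varied group therefore sits directly on a reacting atom, on the carbon that receives C3. Each product is a neutral ring of five atoms, C1, C2, C3, N8 and N4, with a double bond between the two nitrogens, the two methyl groups on C1, and the varied group on C2, which is drawn as a stereocentre.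

Either member's barrier starts from the separated molecules; the energies at both levels rest on the geometries optimised at B3LYP-D3(BJ)/def2-SVP; the kind of energy and the medium stay the same throughout: electronic energy, in the gas phase; which barrier is the lower is said only for gaps over 1.0 kcal/mol.

At M06-2X/def2-TZVP, the cyclopentyl member has a barrier of 20.4 kcal/mol and the tert-butoxy member one of 22.5 kcal/mol; the cyclopentyl member's is the lower by 2.1 kcal/mol.

At ωB97M-V/def2-TZVP the calculation gives 18.9 kcal/mol for the cyclopentyl member and 20.9 kcal/mol for the tert-butoxy member; between the two lies a gap of 2.0 kcal/mol, the cyclopentyl member being the lower.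

Between M06-2X/def2-TZVP and ωB97M-V/def2-TZVP the two barriers move by -1.5 kcal/mol (the cyclopentyl member) and -1.6 kcal/mol (the tert-butoxy member); the gap between the two, counted as the tert-butoxy member's barrier less the cyclopentyl member's, changes from +2.1 kcal/mol to +2.0 kcal/mol, by 0.1 kcal/mol.

Among 155 counted pairs that 176 reactions of the class form, 1.2 kcal/mol is the median size of a barrier's move and 0.3 kcal/mol that of a gap's; eight of ten gaps move by 0.5 kcal/mol or less; where the gap is called at M06-2X/def2-TZVP, in 130 pairs, the order holds at ωB97M-V/def2-TZVP in 127, turns in none and is too close to call in 3; the class's count takes in this pair too.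

Where a further pair of the class comes in, the gap at M06-2X/def2-TZVP stands for the gap at ωB97M-V/def2-TZVP, give or take 0.5 kcal/mol in eight cases of ten; the barriers themselves move at least twice as far: 1.2 kcal/mol in the median against 0.3 kcal/mol; none of these numbers says how accurate either level is.

With 0.1 kcal/mol, the move of this pair's gap lies within the allowance of 0.5 kcal/mol; and the order stands: the lower barrier is the cyclopentyl member's at M06-2X/def2-TZVP and at ωB97M-V/def2-TZVP.

How often such an estimate holds was counted on some computed cases of the class; for further cases it may hold less often.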